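`C/[N+:2]([CH2-:8])=[CH:6]/[C:1](C)=[O:4].CC(C)[C:7]#[CH:10]`

Groups first, as drawn: C6 carries an acetyl group and one hydrogen, N2 carries a methyl group, C7 carries an isopropyl group, C8 is a methylene end, and C10 is the terminal alkyne carbon with its one hydrogen. The whole reaction, labelled: `C/[N+:2]([CH2-:8])=[CH:6]/[C:1](C)=[O:4].CC(C)[C:7]#[CH:10]>>CC(C)[C:7]1=[CH:10][CH2:8][N:2](C)[C@@H:6]1[C:1](C)=[O:4]`. The step drawn here, read from left to right, is a 1,3-dipolar cycloaddition of an azomethine ylide to an alkyne.

The ylide is `C/[N+:2]([CH2-:8])=[CH:6]/[C:1](C)=[O:4]`. Its three-atom unit runs C8, N2, C6: N2 has the formal plus charge and a drawn double bond to C6, and C8 has the formal minus charge. C1 is the carbonyl carbon of the acetyl group, with O4 as its oxygen. The alkyne is `CC(C)[C:7]#[CH:10]`, with C7 and C10 joined by the triple bond. Two bonds form: C6-C7, joining the acetyl-bearing carbon to the isopropyl-bearing carbon, and C8-C10, joining the methylene end to the terminal carbon.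

The product `C[C:1](=[O:4])[C@@H:6]1[C:7](C(C)C)=[CH:10][CH2:8][N:2]1C` has a new five-membered ring of N2, C6, C7, C10 and C8. C7-C10 is a double bond in that ring, N2 is a neutral nitrogen with three single bonds, and C6 is a stereocentre bearing its hydrogen and the acetyl group.

The two barriers told here count from the separated molecules; in this class two molecules meet at the saddle point; all at B3LYP-D3(BJ)/def2-SVP, geometries and harmonic frequencies too, as ideal gases at 298.15 K and 1 atm each. A free energy of activation holds more than the electronic barrier: the changes in zero-point energy and thermal enthalpy, and the entropy change times minus the temperature. For this step the calculation gives 3.0 kcal/mol in electronic energy and 16.8 kcal/mol in free energy: its correction is +13.8 kcal/mol. By itself the entropy term is +13.2 kcal/mol: two molecules that moved freely are one unit at the saddle point, and that motion is now vibration. Among 209 steps of this class the correction runs from +11.9 kcal/mol to +15.4 kcal/mol in four cases of five, with +13.2 kcal/mol as its median; the step told here lies inside that range. On a further step of the class add 13.2 kcal/mol to the electronic barrier and keep a margin of 2.2 kcal/mol: that held in at least four of five counted steps. Applied here the rule yields 16.2 kcal/mol, the calculation 16.8 kcal/mol; that leaves 0.6 kcal/mol, which is inside the margin.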